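The bonds that have to be made and broken are read from the reaction as drawn, `C[C@H:2]1[CH:8]=[C:4](F)[CH2:5][S:3]1(=O)=O>>C/[CH:2]=[CH:8]\[C:4](F)=[CH2:5].O=[S:3]=O`. C2-S3 breaks and C5-S3 breaks, so both bonds that hold S3 to carbon are lost. S3 leaves with its two oxygen atoms as sulfur dioxide, `O=[S:3]=O`, and the five-membered ring of `C[C@H:2]1[CH:8]=[C:4](F)[CH2:5][S:3]1(=O)=O`, made of four carbon atoms and S3, is gone. No two atoms that stand apart in the reactant are joined in the products, so the making of bonds here lies entirely in the carbon chain that stays behind. Along that chain, C2-C8 rises to a double bond, C4-C5 rises to a double bond, and C8-C4 drops to a single bond. The one double bond of the ring, between C8 and C4, gives way to the two double bonds of the diene `[CH2:5]=[C:4](F)/[CH:8]=[CH:2]\C`. Every substituent stays where it is drawn: the methyl group on C2, the fluorine on C4. No hydrogen changes its carbon: C2 and C8 carry one each on both sides of the arrow, and C5 carries two. C2 and C5, the two ring carbons next to S3, become the two termini of the diene. C5 starts as a methylene group between C4 and S3 and ends as the methylene end of the diene. C2 is a stereocentre in the reactant and a doubly bonded carbon in the diene, where the drawing places the methyl group and C4 on the same side of C2-C8. The step has one saddle point between the ring and this pair of molecules. How high that saddle point lies is the question that now calls for a calculation.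

Energies are electronic, at B3LYP-D3(BJ)/def2-SVP; the barrier is counted from the minimum at the reactant end of the path; each number in a solvent rests on single points at the gas-phase geometries and is set against the gas phase; 0.5 kcal/mol or less counts as about the same. For the extrusion of sulfur dioxide from the ring, the calculation arrives at a barrier of 21.5 kcal/mol in the gas phase. Acetonitrile raises the barrier by 0.6 kcal/mol in the conductor-like model and raises it by 0.4 kcal/mol in SMD: the second counts as about the same as in the gas phase. Toluene raises the barrier by 0.4 kcal/mol in the conductor-like model and raises it by 0.2 kcal/mol in SMD: both count as about the same as in the gas phase. In the conductor-like model the barrier comes out about the same in acetonitrile and in toluene: 0.2 kcal/mol apart. By charge is meant the IAO charge. The labelled atoms are the five ring atoms as drawn, C2, C8, C4, C5 and S3: at them C2-S3 and C5-S3 break, C2-C8 and C4-C5 each rises to a double bond, and C8-C4 drops to a single bond. At the transition state the labelled atoms bear 0.62 e less charge, signs aside, than at the reactant end of the path. Take 100 steps computed alike whose labelled atoms bear over 0.10 e less charge, signs aside, at the transition state: acetonitrile in the conductor-like model lowers the barrier in 31 of them, leaves it about the same in 36 and raises it in 33; this step is among the 33 with the higher barrier; in SMD acetonitrile leaves this step's barrier about the same. This step's gas-phase barrier is better taken from ωB97M-V/def2-TZVP, which on the same geometries gives 36.1 kcal/mol.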